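`N#CC[C:2]1(CC#N)[CH:8]=[CH:1][CH:10]=[CH:7][CH2:4][S:5]1(=O)=O`

Start with the bonds C2-S5 and C4-S5 in this reaction: `N#CC[C:2]1(CC#N)[CH:8]=[CH:1][CH:10]=[CH:7][CH2:4][S:5]1(=O)=O>>N#CC[C:2](CC#N)=[CH:8]/[CH:1]=[CH:10]\[CH:7]=[CH2:4].O=[S:5]=O`. Both of them break, and you can read that straight off the drawing. How is S5 tied into the seven-membered ring? Through C2, which carries two cyanomethyl groups, and through the methylene carbon C4. Sulfur leaves with its two oxygens. And what happens to the carbon chain left behind? Walk along it from C2: C2-C8 rises to a double bond, C8-C1 drops to a single bond, C1-C10 rises to a double bond, C10-C7 drops to a single bond, and C7-C4 rises to a double bond. As drawn, from left to right, this step is a cheletropic loss of sulfur dioxide from a 2,7-dihydrothiepine 1,1-dioxide to a hexa-1,3,5-triene whose middle double bond is cis along the chain.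

The saddle point and the minima on both sides of it were optimised at B3LYP-D3(BJ)/def2-SVP, and every other level you meet here is a single point on those structures. What is open, then? How high is the barrier at each level, what is the reaction energy, and how far does each barrier lie from the one at the level of the structures?

Begin at that level. What follows is electronic energy at B3LYP-D3(BJ)/def2-SVP in the gas phase wherever nothing else is named, with each barrier counted from the reactant at its lowest located minimum. For the loss of sulfur dioxide from the ring, the calculation finds a 19.4 kcal/mol barrier in electronic energy above the reactant at its lowest located minimum at B3LYP-D3(BJ)/def2-SVP in the gas phase. Next comes a reaction energy in electronic energy between the separate, relaxed molecules of the two sides at B3LYP-D3(BJ)/def2-SVP in the gas phase that comes to 8.4 kcal/mol.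

Now turn to the next level, a different functional with the basis set kept. What does the step look like there? The saddle point now stands at a 26.8 kcal/mol barrier in electronic energy above the reactant at its lowest located minimum at PBE0-D3(BJ)/def2-SVP//B3LYP-D3(BJ)/def2-SVP in the gas phase. Going from B3LYP-D3(BJ)/def2-SVP to PBE0-D3(BJ)/def2-SVP//B3LYP-D3(BJ)/def2-SVP, in electronic energy in the gas phase, raises the barrier, counted from the reactant at its lowest located minimum, by 7.4 kcal/mol. For the two sides of the equation, you get a reaction energy in electronic energy between the separate, relaxed molecules of the two sides at PBE0-D3(BJ)/def2-SVP//B3LYP-D3(BJ)/def2-SVP in the gas phase that comes to 18.4 kcal/mol.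

One level remains, where both the functional and the basis set are different. What do you read there? The ring opening to the triene carries a 33.2 kcal/mol barrier in electronic energy above the reactant at its lowest located minimum at ωB97X-D/def2-TZVP//B3LYP-D3(BJ)/def2-SVP in the gas phase. Going from B3LYP-D3(BJ)/def2-SVP to ωB97X-D/def2-TZVP//B3LYP-D3(BJ)/def2-SVP, in electronic energy in the gas phase, raises the barrier, counted from the reactant at its lowest located minimum, by 13.8 kcal/mol. For the two sides, the calculation ends with a reaction energy in electronic energy between the separate, relaxed molecules of the two sides at ωB97X-D/def2-TZVP//B3LYP-D3(BJ)/def2-SVP in the gas phase that comes to 10.9 kcal/mol.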